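Study notes, one step: `C1[C@H]2[C@H:8]3CN1[C@@:3]23[CH3:4]>>C1[C@H]2[CH2:8]CN1[C:3]2=[CH2:4]`.

The forecaster thought this was a concerted ring opening coupled to a hydrogen shift. Reading the drawing: C3 carries the methyl carbon C4 and the ring nitrogen, and it shares a three-membered ring with C8 and one further ring carbon. C8-H4 forms, C4-H4 breaks and C3-C8 breaks, while C4-C3 rises to a double bond. In the product C3 is an alkene carbon bonded to nitrogen, and C8 is a plain ring methylene.

Opening the small fused ring should release a great deal of energy and pull the barrier down. The forecaster argued that the nitrogen lone pair on C3 could feed the developing radical centre, which should lower the barrier further. Against this, the hydrogen shift across an awkward arrangement should stay costly. C4 would also have to rotate its hydrogen toward C8 during the opening. The forecaster concluded that the barrier should sit where these effects balance.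

The transition state should be loose and diradical-like. C3-C8 should be stretched past bonding in it, and the forming C8-H4 contact should still be long. The forecaster reasoned that a product much lower in energy should keep the transition state from coming late. The forecaster judged that advanced bond breaking and incomplete hydrogen transfer would balance, and it concluded that the transition state would be central.

Now for the calculation. Barriers are counted from the minimum at the reactant end of the path; unless something else is named they are given in electronic energy, in the gas phase, at M06-2X/def2-TZVP//B3LYP-D3(BJ)/def2-SVP.

The height of the step comes out as a 91.8 kcal/mol barrier in electronic energy above the minimum at the reactant end of the path at M06-2X/def2-TZVP//B3LYP-D3(BJ)/def2-SVP in the gas phase. The blind forecast of 48.0 kcal/mol for the barrier in electronic energy above the minimum at the reactant end of the path at M06-2X/def2-TZVP//B3LYP-D3(BJ)/def2-SVP in the gas phase lies 43.8 kcal/mol under the calculated value. For the step as a whole, the calculation has a reaction energy in electronic energy between the minima at the two ends of the path at M06-2X/def2-TZVP//B3LYP-D3(BJ)/def2-SVP in the gas phase that comes to -17.2 kcal/mol.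

On to the geometry, starting with the ring bond. The optimised structures have C3-C8 measuring 1.50 Å at the reactant end of the path and C3-C8 measuring 1.89 Å at the transition state. The forecast of 2.20 Å for C3-C8 is 0.31 Å longer than the calculated value.

Then the contact that H4 makes with its new partner. The path ends with C8-H4 measuring 1.10 Å at the product end of the path, and the saddle point has C8-H4 measuring 1.95 Å at the transition state. The forecast of 1.50 Å for C8-H4 is 0.45 Å shorter than the calculated value.

The hydrogen's old bond still needs noting: the computed path has C4-H4 measuring 1.10 Å at the reactant end of the path and C4-H4 measuring 1.51 Å at the transition state. C4-H4 at the transition state, 1.51 Å, is shorter than C8-H4, 1.95 Å. The reacting atoms form a ring of four atoms at the transition state.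

Now electrons. Bond orders are Wiberg bond orders in the IAO basis and charges are IAO charges, at B3LYP-D3(BJ)/def2-SVP. For the migrating hydrogen, the calculation has a charge of 0.14 e on H4 at the reactant end of the path and a charge of 0.27 e on H4 at the transition state. The receiving carbon C8 goes with a charge of -0.16 e on C8 at the reactant end of the path and a charge of -0.27 e on C8 at the transition state.

What about the bonds themselves? The saddle point carries a C8-H4 bond order of 0.08, a C4-H4 bond order of 0.26 and a C3-C8 bond order of 0.35. The alkene bond in the making has a C4-C3 bond order of 1.13.

How far has each bond come? C8-H4 stands at 8% of its change in bond order; C4-H4 stands at 73% of its change in bond order; C3-C8 stands at 64% of its change in bond order. On average the three forming and breaking bonds stand at 48% of their change in bond order. The path has a single stage. The blind forecast that the transition state would be central holds: the transition state is central.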